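`FC(F)(F)[C:9]1=[CH:8][CH:3]=[CH:6][C@H:2]1[SiH3:7]>>FC(F)(F)[C@:9]1([SiH3:7])[CH:8]=[CH:3][CH:6]=[CH:2]1`

`CO[C:9]1=[CH:8][CH:3]=[CH:6][C@@H:2]1[SiH3:7]>>CO[C@@:9]1([SiH3:7])[CH:8]=[CH:3][CH:6]=[CH:2]1`

The two reactions drawn here belong to one class: read from left to right, each is a [1,5]-sigmatropic shift of a silyl group around a cyclopentadiene ring.

What stays the same in the trifluoromethyl member and the methoxy member is the core: a five-membered carbon ring with two carbon-carbon double bonds and a silyl group on its one saturated carbon. In each reactant that saturated carbon is C2, which also carries one hydrogen and has C6 and C9 as its ring neighbours. The double bonds are C9-C8 and C3-C6. In both reactions the bond Si7-C2 breaks and the new bond Si7-C9 forms, so the silyl group ends up on the neighbouring ring carbon. The double bonds shift in the same step: C9-C8 drops to a single bond, C3-C6 drops to a single bond, C8-C3 rises to a double bond, and C2-C6 rises to a double bond. One group differs. C9 carries a trifluoromethyl group in the trifluoromethyl member and a methoxy group, attached through its oxygen, in the methoxy member. That group sits directly on a reacting atom, C9, the ring carbon of the new bond Si7-C9. Each product is a cyclopentadiene again, with the silyl group and the varied group both on C9, now the saturated ring carbon.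

Both members' barriers are counted from the reactant at its lowest located minimum; no lower barrier is named where the two lie within 1.0 kcal/mol; the numbers compared are electronic energies in the gas phase; the geometries come from B3LYP-D3(BJ)/def2-SVP for both levels.

At B3LYP-D3(BJ)/def2-SVP the barrier is 15.5 kcal/mol for the trifluoromethyl member and 20.9 kcal/mol for the methoxy member, a gap of 5.4 kcal/mol with the trifluoromethyl member as the lower.

The trifluoromethyl member comes to a barrier of 15.5 kcal/mol at B3LYP-D3(BJ)/def2-TZVP, the methoxy member to one of 20.3 kcal/mol; between the two lies a gap of 4.8 kcal/mol, the trifluoromethyl member being the lower.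

Set against B3LYP-D3(BJ)/def2-SVP, B3LYP-D3(BJ)/def2-TZVP moves the trifluoromethyl member's barrier by 0.0 kcal/mol and the methoxy member's by -0.6 kcal/mol; the methoxy member's barrier less the trifluoromethyl member's makes a gap of +5.4 kcal/mol before the change and of +4.8 kcal/mol after, a move of 0.6 kcal/mol.

For the 132 pairs counted in this class, which 107 reactions make up, barriers move by 0.4 kcal/mol in the median, gaps by 0.3 kcal/mol, each taken without its sign; in eight of ten pairs the gap moves by 0.6 kcal/mol at most; counted over the 98 pairs whose gap is called at B3LYP-D3(BJ)/def2-SVP: the same order at B3LYP-D3(BJ)/def2-TZVP in 93, the other order in none, too close to call in 5; this pair is among those counted.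

When a further pair of the class is taken up, the gap at B3LYP-D3(BJ)/def2-SVP stands for the gap at B3LYP-D3(BJ)/def2-TZVP, give or take 0.6 kcal/mol in eight cases of ten; a barrier by itself moves by 0.4 kcal/mol in the median, more than a gap (0.3 kcal/mol) but less than twice as far; the 0.6 kcal/mol comes from the spread of the gaps' moves and says nothing of the error of either level.

This pair's gap moves by 0.6 kcal/mol, within the allowance of 0.6 kcal/mol; the pair's order holds: the trifluoromethyl member has the lower barrier at B3LYP-D3(BJ)/def2-SVP and at B3LYP-D3(BJ)/def2-TZVP.

How often such an estimate holds was counted on some computed cases of the class; for further cases it may hold less often.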